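`Fc1cc(F)cc([N+:4](=[CH2:3])[CH-:7]/[CH:8]=[CH:5]\[CH3:10])c1`

Student: How does the hydrogen travel across this molecule, and what does the trip cost?

Tutor: At the transition state, does H10 stand closer to C10 or to C3? To reach that question, begin with the drawing, and take your time over it: `Fc1cc(F)cc([N+:4](=[CH2:3])[CH-:7]/[CH:8]=[CH:5]\[CH3:10])c1>>Fc1cc(F)cc([N:4]([CH3:3])/[CH:7]=[CH:8]\[CH:5]=[CH2:10])c1`

The step drawn here, read from left to right, is a [1,6] shift of hydrogen from a methyl group, cis to the dipole on the far carbon of the vinyl group, to the methylene end of a vinyl azomethine ylide, giving an N-methyl-1-aminodiene.

Now read the left side atom by atom. N4 carries a formal positive charge and a double bond to C3, and C7, its neighbour, carries a formal negative charge. C7 is joined to C8, C8 is double-bonded to C5, and C5 holds C10, the methyl carbon that bears H10. N4 also holds a ring with two fluorine atoms, and that ring stands on the nitrogen on both sides of the arrow.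

Now compare the right side. One bond forms, H10-C3, and one breaks, H10-C10. The rest of the chain rearranges in the same step: N4-C3 drops to a single bond, C5-C8 drops to a single bond, C10-C5 rises to a double bond, and C8-C7 rises to a double bond.

So the hydrogen has to leave one end of the chain and arrive at the other. Let us fix the two ends of its trip. The path starts with H10-C10 measuring 1.12 Å at the reactant end of the path and finishes with H10-C3 measuring 1.10 Å at the product end of the path. Between them lies the answer to my question. H10-C3 at the transition state, 1.59 Å, is longer than H10-C10, 1.24 Å.

Distances alone leave something open: how far has each bond come by that point, and is one of them further along? Charges are IAO charges and bond orders are Wiberg bond orders in the IAO basis, at B3LYP-D3(BJ)/def2-SVP. The saddle point carries an H10-C3 bond order of 0.29 at the transition state and an H10-C10 bond order of 0.64. H10-C3 has covered 26% of the way to its product bond order, and H10-C10 has covered 28% of the way to its product bond order. At the transition state, H10-C10 and H10-C3 are about equally far along, with a synchronicity of 0.97 at the transition state.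

What about the chain between the two ends? Here the structure has an N4-C3 bond order of 1.23 at the transition state and a C5-C8 bond order of 1.50, alongside a C10-C5 bond order of 1.25 and a C8-C7 bond order of 1.40.

And where does this point lie between reactant and product? This is an early transition state, and the path runs in one stage.

Now for the second half of your question, the cost. The setting, unless another is named: free energy (low modes after Grimme, 1 atm), ωB97M-V/def2-TZVP//B3LYP-D3(BJ)/def2-SVP, the gas phase, with a barrier measured from the minimum at the reactant end of the path. The climb comes out as a barrier that comes to 3.9 kcal/mol above the minimum at the reactant end of the path, in free energy (low modes after Grimme, 1 atm) at ωB97M-V/def2-TZVP//B3LYP-D3(BJ)/def2-SVP in the gas phase. And where does the step end? The calculation places the end of the path at a reaction energy of -31.2 kcal/mol between the minima at the two ends of the path, in free energy (low modes after Grimme, 1 atm) at ωB97M-V/def2-TZVP//B3LYP-D3(BJ)/def2-SVP in the gas phase.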